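Start with the drawing, and you will see most of what matters: `CC[C@@:5]1(c2ccc(Br)cc2)[CH2:6][C:4](=O)[O:9]1` is built on a four-membered ring holding one oxygen. C5 carries an ethyl group and a para-bromophenyl group, and it is bonded to the ring oxygen O9 and to the methylene carbon C6. C6 is bonded to the carbonyl carbon C4, and C4 is bonded in turn to O9.

Which bonds can go? You can cut this ring across two opposite pairs of bonds. The first path is the loss of carbon dioxide, `CC[C@@:5]1(c2ccc(Br)cc2)[CH2:6][C:4](=O)[O:9]1>>CC[C:5](c1ccc(Br)cc1)=[CH2:6].O=[C:4]=[O:9]`. Here C6-C4 and C5-O9 break, and C5 ends up in an alkene. The second path is the loss of a ketene, `CC[C@:5]1(c2ccc(Br)cc2)[CH2:6][C:4](=O)[O:9]1>>CC[C:5](c1ccc(Br)cc1)=[O:9].O=[C:4]=[CH2:6]`. Here C6-C5 and O9-C4 break, and C5 ends up in a ketone. The reactants drawn for the two paths are mirror images, but either enantiomer can take either path.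

What would you guess from the structures alone? The forecaster reasoned that C5 was the decisive atom. The forecaster reasoned that stretching C5-O9 would build positive character on C5 and negative character on the leaving oxygen. The forecaster expected the aryl and ethyl groups to stabilise that centre. It reasoned that carbon dioxide and a conjugated alkene would make a very favourable product side, and that this would pull the barrier down. Breaking C6-C5 should put charge on the methylene carbon C6, where the forecaster mistakenly thought nothing would stabilise it, though the neighbouring carbonyl group can stabilise negative charge there. The forecaster judged that a ketene and a ketone would be a poorer pair of products. The forecaster expected that the loss of carbon dioxide would have the lower barrier, and it guessed a figure for the gap.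

Energies are given in electronic energy at ωB97M-V/def2-TZVP//B3LYP-D3(BJ)/def2-SVP in the gas phase, unless something else is named, and a barrier is counted from the reactant at its lowest located minimum. On the order of the two paths, the blind forecast that the loss of carbon dioxide path would have the lower barrier holds: the barrier in electronic energy above the reactant at its lowest located minimum at ωB97M-V/def2-TZVP//B3LYP-D3(BJ)/def2-SVP in the gas phase on the loss of a ketene path, 54.9 kcal/mol, is higher than that on the loss of carbon dioxide path, 38.8 kcal/mol. The blind forecast of 15.0 kcal/mol for the gap by which the loss of carbon dioxide path would lie below the other, both barriers taken in electronic energy above the reactant at its lowest located minimum at ωB97M-V/def2-TZVP//B3LYP-D3(BJ)/def2-SVP in the gas phase, came out 1.1 kcal/mol too small, which counts as a hit.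

In the calculation, the barrier in electronic energy above the reactant at its lowest located minimum at ωB97M-V/def2-TZVP//B3LYP-D3(BJ)/def2-SVP in the gas phase of the loss of a ketene path lies 16.1 kcal/mol above that of the loss of carbon dioxide path, and the loss of carbon dioxide path is favoured over the loss of a ketene path, of the paths computed. What about the two product sides? The reaction energy in electronic energy between the separate, relaxed molecules of the two sides at ωB97M-V/def2-TZVP//B3LYP-D3(BJ)/def2-SVP in the gas phase on the loss of a ketene path, 27.2 kcal/mol, is higher than that on the loss of carbon dioxide path, -6.3 kcal/mol.

Now go to the transition states themselves. The charges are IAO charges and the bond orders are of Wiberg's kind, in the IAO basis, at B3LYP-D3(BJ)/def2-SVP. How far along are the two paths? The transition state is central in both paths, and the mean share of their change in bond order that the two breaking bonds have made at the transition state of the loss of carbon dioxide path, 57%, and that at the transition state of the loss of a ketene path, 56%, are about the same.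

Inside each path, which breaking bond has moved on? At the transition state of the loss of carbon dioxide path, C5-O9 is further along than C6-C4, and C6-C5 is further along than O9-C4 at the transition state of the loss of a ketene path. How evenly do the two bonds of a pair change? The synchronicity at the transition state of the loss of a ketene path, 0.74, is larger than that at the transition state of the loss of carbon dioxide path, 0.52.

Next, walk around the ring atom by atom. At the methylene carbon, the charge on C6 at the transition state of the loss of carbon dioxide path, -0.36 e, is more positive than that at the transition state of the loss of a ketene path, -0.45 e. Turn to the atom with the ethyl and aryl groups: the charge on C5 at the transition state of the loss of carbon dioxide path, 0.23 e, is more negative than that at the transition state of the loss of a ketene path, 0.35 e. At the ring oxygen, the charge on O9 at the transition state of the loss of a ketene path, -0.38 e, is more positive than that at the transition state of the loss of carbon dioxide path, -0.55 e. And the carbonyl carbon? The charge on C4 at the transition state of the loss of a ketene path, 0.45 e, is more negative than that at the transition state of the loss of carbon dioxide path, 0.55 e.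

Does the charge on C4 go along with the barrier?

In this pair the lower barrier in electronic energy above the reactant at its lowest located minimum at ωB97M-V/def2-TZVP//B3LYP-D3(BJ)/def2-SVP in the gas phase goes with the more positive charge on C4 at the transition state.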